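Notes to self on the ring closure of `[CH2:2]=[N+:6]=[N-:8]` with `C/[CH:4]=[CH:7]/C`. Start with the ring of reacting atoms. Going round it: C2, N6, N8, C7, C4 and back to C2. That makes five atoms, three from the diazo partner and two from the alkene. The labelled reaction is `[CH2:2]=[N+:6]=[N-:8].C/[CH:4]=[CH:7]/C>>C[C@H:4]1[CH2:2][N:6]=[N:8][C@@H:7]1C`.

What the drawings say. In `[CH2:2]=[N+:6]=[N-:8]` the methylene carbon C2 is double-bonded to N6, which carries the formal positive charge, and N6 is double-bonded to the terminal N8, which carries the formal negative charge. In `C/[CH:4]=[CH:7]/C` C4 and C7 are the two alkene carbons, each with one methyl group and one hydrogen, and the methyl groups are trans across the double bond. In the product `C[C@H:4]1[CH2:2][N:6]=[N:8][C@@H:7]1C` two bonds are new. C2-C4 forms, carbon to carbon. N8-C7 forms, nitrogen to carbon. C2-N6 drops to a single bond. C4-C7 drops to a single bond. The formal charges on the two nitrogens are gone in the product, and both C4 and C7 are now stereocentres that still carry their methyl groups.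

Questions to carry along the path. How high is the barrier? Where in the stretch of bond change does the transition state lie? How long are the two new bonds there, and what are their bond orders? Does the path have one stage or several?

Two conventions, so that later me does not misread anything. On bonding: by bond order is meant the Wiberg bond order in the IAO basis, by charge the IAO charge. On energies: what follows is electronic energy at B3LYP-D3(BJ)/def2-SVP in the gas phase wherever nothing else is named, with each barrier counted from the complex of the two partners.

Now walk from the reactant end. The thing to look at near the start is the pair of gaps across which the new bonds have to close, C2 to C4 and N8 to C7, plus the energy there. In the calculation, at 4% of the stretch of the path in which the bonds change the electronic energy at B3LYP-D3(BJ)/def2-SVP in the gas phase is 10.3 kcal/mol above the complex of the two partners, with C2-C4 at 2.64 Å (bond order 0.07), N8-C7 at 2.60 Å (0.06).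

Next stop is the top of the profile. Same two distances, same two bond orders, and the energy again. Here at 37% of that stretch the energy is 19.4 kcal/mol, with C2-C4 at 2.24 Å (bond order 0.35), N8-C7 at 2.30 Å (0.29).

As for the location of the saddle point, judged by how far the bond changes have come, the transition state is early. On the number of stages, the path has a single stage.

For each new bond I also want the place where its change is at the midpoint. For the carbon-carbon bond, C2-C4 reaches half of its change at 46% of the stretch of the path in which the bonds change. For the nitrogen-carbon bond, N8-C7 reaches half of its change at 52% of that stretch.

Finally the height of the climb, noted at both levels side by side. The optimised path has a barrier of 19.4 kcal/mol in electronic energy above the complex of the two partners at B3LYP-D3(BJ)/def2-SVP in the gas phase. The single-point energies on the same geometries come out as a barrier of 21.9 kcal/mol in electronic energy above the complex of the two partners at ωB97M-V/def2-TZVP//B3LYP-D3(BJ)/def2-SVP in the gas phase.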